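Read the groups off `N#CC[N:2]=[N+:3]=[N-:4].COC[C:1]#[CH:5]>>COC[c:1]1[n:4][n:3][n:2](CC#N)[cH:5]1` and start with the azide. N2, the nitrogen that carries the substituent, is bonded to a methylene group, and that methylene carries a cyano group. N3, in the middle of the chain, bears the formal plus charge, and N4, at the end, bears the formal minus charge and has no substituent. On the alkyne, C1 carries a methylene group bonded to an ether oxygen with its methyl group, so a methoxymethyl group stands right next to the triple bond. C5, the other end of that triple bond, has a hydrogen. Each partner thus has a substituted end and a bare end.

The product shows how they meet: N2 bonds to C5, the carbon with the hydrogen, and N4 bonds to C1, the carbon with the methoxymethyl group. So the substituted end of the azide meets the bare end of the alkyne, and the bare end of the azide meets the substituted end. The product is a five-membered ring of three nitrogens and two carbons. Its cyanomethyl group stands on one nitrogen and its methoxymethyl group on one carbon, and the ring carbon with the hydrogen lies between them. Turn the alkyne end for end and the two groups land on neighbouring ring atoms, so the drawing fixes one of two possible isomers. Two bonds form in this step, N2-C5 and N4-C1, and no bond breaks outright. All three nitrogens of the azide and both alkyne carbons end up in the ring, while the cyano group, the ether oxygen and the hydrogen on C5 stay as they are.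

How high is the barrier to this addition? Each number in a solvent rests on single points at the gas-phase geometries, in electronic energy at B3LYP-D3(BJ)/def2-SVP, and is set against the gas phase; the barrier is counted from the complex of the two partners; up to 0.5 kcal/mol counts as about the same. The addition of the azide to the alkyne has, in the calculation, a barrier of 17.7 kcal/mol in the gas phase. In acetonitrile the conductor-like model raises the barrier by 0.4 kcal/mol and SMD raises it by 0.3 kcal/mol: both count as about the same as in the gas phase. In toluene the conductor-like model raises the barrier by 0.3 kcal/mol and SMD lowers it by 0.1 kcal/mol: both count as about the same as in the gas phase. Between the two solvents in the conductor-like model the barrier differs by 0.1 kcal/mol, which counts as about the same. By charge is meant the IAO charge. The labelled atoms are N2, N3 and N4 of the azide and C1 and C5 of the alkyne, where N2-C5 and N4-C1 form and N3-N4 and C5-C1 go down in bond order. At the transition state the labelled atoms bear 0.24 e less charge, signs aside, than at the reactant end of the path. Take 100 steps computed alike whose labelled atoms bear over 0.10 e less charge, signs aside, at the transition state: acetonitrile in the conductor-like model lowers the barrier in 31 of them, leaves it about the same in 36 and raises it in 33; this step is among the 36 with about the same barrier; in SMD acetonitrile leaves this step's barrier about the same.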